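I read the two drawn structures before anything else. One molecule is `CC(C)[N:9]=[N+:3]=[N-:8]`. It is a chain of three nitrogens, N9, N3 and N8. N9 carries an isopropyl group. N3 is drawn with a positive formal charge, and the terminal N8 with a negative one. The other molecule is `C[C:6]([N+](=O)[O-])=[CH2:2]`. It has a carbon-carbon double bond, C2-C6. C2 is a plain methylene end. C6 carries a methyl group and a nitro group.

Now the product, `CC(C)[N:9]1[N:3]=[N:8][C@@:6](C)([N+](=O)[O-])[CH2:2]1`. I trace the ring as drawn: N9, N3, N8, C6, C2, back to N9. That makes five ring atoms. The formal charges on the nitrogen chain are gone. The isopropyl group still sits on N9, and the methyl and nitro groups still sit on C6, which is now a stereocentre.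

I commit to the bond changes. N9-C2 forms. N8-C6 forms. Two bonds form and none breaks. C2-C6 drops to a single bond. N9-N3 drops to a single bond. At the saddle point the reacting atoms form a ring of five atoms.

I need a convention before I touch an energy. I fix it once: unless something else is named, an energy here is an electronic energy at B3LYP-D3(BJ)/def2-SVP in the gas phase, and a barrier is counted from the separated molecules. The saddle point and the minima on both sides were optimised at B3LYP-D3(BJ)/def2-SVP. Every other level is a single point on those geometries.

How high is the saddle point at the geometry's own level? The calculation finds a barrier of 8.8 kcal/mol in electronic energy above the separated molecules at B3LYP-D3(BJ)/def2-SVP in the gas phase. How does the product stand against the two molecules? Computed here is a reaction energy in electronic energy between the separate, relaxed molecules of the two sides at B3LYP-D3(BJ)/def2-SVP in the gas phase that comes to -27.7 kcal/mol.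

What happens to these numbers at the other levels? I begin with the level whose name differs in the basis set alone. It has a barrier of 8.3 kcal/mol in electronic energy above the separated molecules at B3LYP-D3(BJ)/6-31G(d)//B3LYP-D3(BJ)/def2-SVP in the gas phase. For the shift, going from B3LYP-D3(BJ)/def2-SVP to B3LYP-D3(BJ)/6-31G(d)//B3LYP-D3(BJ)/def2-SVP, in electronic energy in the gas phase, moves the barrier, counted from the separated molecules, by 0.5 kcal/mol, which counts as about the same. The same single points yield a reaction energy in electronic energy between the separate, relaxed molecules of the two sides at B3LYP-D3(BJ)/6-31G(d)//B3LYP-D3(BJ)/def2-SVP in the gas phase that comes to -28.1 kcal/mol.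

Next I take a level with another functional and another basis set. I find a barrier of 12.7 kcal/mol in electronic energy above the separated molecules at M06-2X/6-311+G(d,p)//B3LYP-D3(BJ)/def2-SVP in the gas phase. Set against the geometry's own level, going from B3LYP-D3(BJ)/def2-SVP to M06-2X/6-311+G(d,p)//B3LYP-D3(BJ)/def2-SVP, in electronic energy in the gas phase, raises the barrier, counted from the separated molecules, by 3.8 kcal/mol. For the product side there is a reaction energy in electronic energy between the separate, relaxed molecules of the two sides at M06-2X/6-311+G(d,p)//B3LYP-D3(BJ)/def2-SVP in the gas phase that comes to -30.9 kcal/mol.

One level remains. For the product side it has a reaction energy in electronic energy between the separate, relaxed molecules of the two sides at ωB97X-D/def2-TZVP//B3LYP-D3(BJ)/def2-SVP in the gas phase that comes to -27.6 kcal/mol. The saddle point comes out with a barrier of 17.1 kcal/mol in electronic energy above the separated molecules at ωB97X-D/def2-TZVP//B3LYP-D3(BJ)/def2-SVP in the gas phase. As for the shift, going from B3LYP-D3(BJ)/def2-SVP to ωB97X-D/def2-TZVP//B3LYP-D3(BJ)/def2-SVP, in electronic energy in the gas phase, raises the barrier, counted from the separated molecules, by 8.2 kcal/mol.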